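The forecaster thought first of the cost: a flat, delocalised five-membered ring would have to give up all of its delocalisation. I keep that thought in mind and read the structures myself.

The reactant is `C[c:7]1[n:3][cH:8][c:9](O)[nH:2]1`. The product is `[H]/[N:2]=[C:9](\O)[C@@H:8]1[N:3]=[C:7]1C`. I walk round the ring. N2 carries a hydrogen and sits between C7 and C9. C7 carries the methyl group. C9 carries the hydroxyl group. N3 links C7 and C8. Now the changes. C7-N2 breaks. C7-C8 forms. That closes a three-membered ring of C7, N3 and C8. C9 and N2 end up outside it, and N2 keeps its hydrogen. Nothing is transferred. It is a skeletal shift of C7 from N2 to C8.

Back to the forecast. The forecaster reasoned that the product, a small ring holding a carbon-nitrogen double bond, would be costly to build. It reasoned that the methyl and hydroxyl groups would be spectators with only a slight say. The forecaster concluded that the barrier should stand above anything a thermal process would pass. It reasoned that the step would be strongly endothermic, so the transition state should be late. The forecaster pictured C7 travelling a long way toward C8, so that the new bond would already look like a stretched single bond there. It expected the old bond from C7 to N2 to be largely broken at that point.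

Now the calculation. I start with geometry. The reacting atoms form a ring of four atoms at the saddle point, and the vibrational analysis there has a single imaginary frequency of 691i cm-1. The bond to be made comes next. The optimised structure has C7-C8 measuring 1.95 Å at the transition state, against C7-C8 measuring 1.45 Å at the product end of the path. On this length, the blind forecast of 1.75 Å for C7-C8 at the transition state came out 0.20 Å too short.

I turn to the bond to be given up. It starts with C7-N2 measuring 1.38 Å at the reactant end of the path, and the saddle point shows C7-N2 measuring 2.25 Å at the transition state. The forecast of 2.00 Å for C7-N2 came out 0.25 Å too short.

How high is the climb? One convention before I go on: unless something else is named, an energy here is an electronic energy at ωB97M-V/def2-TZVP on geometries from B3LYP-D3(BJ)/def2-SVP in the gas phase, and a barrier is counted from the minimum at the reactant end of the path. The computed path has a 90.8 kcal/mol barrier in electronic energy above the minimum at the reactant end of the path at ωB97M-V/def2-TZVP//B3LYP-D3(BJ)/def2-SVP in the gas phase. As to that height, the blind forecast of 78.0 kcal/mol for the barrier in electronic energy above the minimum at the reactant end of the path at ωB97M-V/def2-TZVP//B3LYP-D3(BJ)/def2-SVP in the gas phase came out 12.8 kcal/mol too low. The other end of the path lies at a 40.0 kcal/mol reaction energy in electronic energy between the minima at the two ends of the path at ωB97M-V/def2-TZVP//B3LYP-D3(BJ)/def2-SVP in the gas phase.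

How far have the two bonds come at the top? A word on the yardstick: the bond orders are of Wiberg's kind, in the IAO basis and the charges are IAO charges, at B3LYP-D3(BJ)/def2-SVP. C7-N2 stands at 82% of its change in bond order at the transition state. C7-C8 stands at 37% of its change in bond order. I commit to the sequence: along the path C7-N2 changes before C7-C8. The average is what I want now: on average the two forming and breaking bonds stand at 60% of their change in bond order at the transition state. Where the top sits on the path is the question left over, and the blind forecast that the transition state would be late does not hold: the saddle point is central.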